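`CC(=O)NC[C@@H]1CN(c2ccc([C:3](C)=[O:2])c(Br)c2)C(=O)O1.[RuH:6]<-1<-2<-3<-4<-5<-6(<-[c]7(C)[cH]2[c]6([cH]5[c]3([cH]74)C)C)[O]CC[NH:4]1C`

Our organic partner is an aryl methyl ketone: its acetyl group, with the C3-O2 carbonyl, is bonded to a benzene ring that also holds a bromine beside that group and the nitrogen of an oxazolidinone ring, and the oxazolidinone carries an acetamidomethyl group. We draw the whole step: `CC(=O)NC[C@@H]1CN(c2ccc([C:3](C)=[O:2])c(Br)c2)C(=O)O1.[RuH:6]<-1<-2<-3<-4<-5<-6(<-[c]7(C)[cH]2[c]6([cH]5[c]3([cH]74)C)C)[O]CC[NH:4]1C>>CC(=O)NC[C@@H]1CN(c2ccc([C@H:3](C)[OH:2])c(Br)c2)C(=O)O1.[Ru:6]<-1<-2<-3<-4<-56(<-[c]7(C)[cH]5[c]1([cH]2[c]4(C)[cH]73)C)[O]CC[N:4]6C`. What sits on the metal? The ligands of Ru6 at the start include mesitylene and an amino alkoxide. We also read H6 on Ru6, and H4 on N4, which holds a methyl group and belongs to the alkoxide arm. What happens here is a transfer of two hydrogens, one from ruthenium and one from nitrogen, to a carbonyl group. As the drawing has it, C3-H6 and O2-H4 form, and Ru6-H6 and N4-H4 break. A neural network potential named OrbMol v2 gave the energies and geometries. The two molecules make up one complex at the start and at the end. The aromatic ring on C3 points away from the ring ligand of Ru6, and the opposite arrangement was not computed.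

The forecaster had the drawing, the kind of step, the method and a note on the starting form, but no number. The forecaster took the mesitylene ring as a firmly held, electron-rich spectator and reasoned that it and the alkoxide arm, both feeding the metal, left H6 strongly hydridic. It expected the acidic H4 to hydrogen-bond to O2 at the start, organising a ring of Ru6, H6, C3, O2, H4 and N4 while also stabilising the reference point, and it judged the climb from there to be modest. It reasoned that the bromine twisted the carbonyl out of the aromatic plane, weakening conjugation and making C3 more electrophilic, with a slight further push from the nitrogen substituent, which it took as electron-withdrawing (probably mistakenly, as this nitrogen is a weak π donor para to the acetyl group), and it judged crowding to be limited. The forecaster pictured a concerted but uneven transfer, with the hydride leading and the proton following as O2 became basic. It judged the end to be an unsaturated metal amide, strained and electron-poor, only partly relieved by donation from the nitrogen lone pair, with the new alcohol perhaps still hydrogen-bonded to it. It reasoned that the new carbon-hydrogen and oxygen-hydrogen bonds almost paid that cost, leaving the step mildly uphill.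

Now we turn to the calculation. OrbMol v2 was fitted to ωB97M-V/def2-TZVPD, and a small network trained at this level on similar steps corrected the electronic energies. We put the energies on the board next. Gas-phase electronic energy is meant, counted from the starting form. We find a barrier of 14.1 kcal/mol. The start is one located arrangement of the partners, in one conformer, which need not be the lowest. The guess of 8.0 kcal/mol for the barrier lay 6.1 kcal/mol too low. Counted from the start, the final form is 3.0 kcal/mol lower, and the same profile gives a barrier that comes to 17.1 kcal/mol for the way back. For end minus start the forecast came to 3.0 kcal/mol, 6.0 kcal/mol too high. The electronic energies contain no zero-point energy, and a hydrogen moves in this step.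

Next we follow the atoms in motion. The saddle point belongs to the move of the hydride, with the proton still on nitrogen. Ru6-H6 is 1.77 Å at the saddle point, and C3-H6 reads 1.44 Å at the transition state. The guess of 1.72 Å for Ru6-H6 at the saddle proved 0.05 Å too short. For C3-H6 at the saddle the forecast came to 1.52 Å, 0.08 Å too long. N4-H4 is 1.05 Å at the transition state, and O2-H4 is 1.65 Å at the saddle point. O2-C3 comes to 1.27 Å in the transition structure, and Ru6-N4 is 2.14 Å in the transition state. The angle Ru6-H6-C3 measures 151° in the transition structure, and the angle N4-H4-O2 is 158° at the saddle. No bond lengths are given for the start and the end, as too few were checked. A stop on the way, at an ion pair in which only the hydride has moved, is not ruled out by this method, and it would mean a second saddle point. Only this step of the cycle was computed.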